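`C[O:9][CH:2](C)/[N:1]=[C:7](\N)O`

You have two bonds to settle in this case, C7-O9 to be made and C2-O9 to be broken, and here is the reaction that carries them: `C[O:9][CH:2](C)/[N:1]=[C:7](\N)O>>C[O:9][C:7](N)(O)/[N:1]=[CH:2]/C`. This step is classed by the bonds that change in it: a carbon-oxygen bond forms, a carbon-oxygen bond breaks, a carbon-nitrogen single bond becomes a double bond and a carbon-nitrogen double bond becomes a single bond; the other members are steps that start from one molecule, taken from a public data set and computed anew, that share this pattern. In the steps of one class the same bonds change and the same ones share an atom; the members have at most 9 non-hydrogen atoms.

What do you have in front of you at the start? One open-chain molecule, with no ring drawn anywhere in it. C7 is the carbon of a carbon-nitrogen double bond to N1, and it also bears a hydroxyl group and an amino group. N1 is joined by a single bond to C2. C2 bears a hydrogen, a methyl group and O9, and O9 carries a methyl group of its own. Which atom does O9 belong to at the end? To C7: C2-O9 breaks and C7-O9 forms, with the methoxy group as the unit that changes carbon. Now look at the nitrogen between the two carbons. C7-N1 drops to a single bond and C2-N1 rises to a double bond. At the saddle point C2, N1, C7 and O9, the reacting atoms, form a ring of four atoms. What is new in the product? C7 now bears two oxygens and two nitrogens, all by single bonds, and C2 bears a hydrogen, a methyl group and its double bond to N1.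

Measured from the minimum at the reactant end of the path, the two barriers share one level, B3LYP-D3(BJ)/def2-SVP, which also gave geometries and harmonic frequencies; the gas counts as ideal, 1 atm, 298.15 K; in this class one molecule passes through the saddle point. Three terms lead from the electronic barrier to the free energy of activation: zero-point energy, thermal enthalpy, and minus the temperature times the entropy, each as a change. The electronic barrier of this step, 54.0 kcal/mol, becomes 50.8 kcal/mol in free energy: the correction amounts to -3.2 kcal/mol. -0.4 kcal/mol is the entropy term by itself: translation and nearly all rotation of the single molecule carry through to the saddle point unchanged. Among 66 steps of this class the correction runs from -2.9 kcal/mol to -0.5 kcal/mol in four cases of five, with -1.5 kcal/mol as its median; the step told here lies under that range. Taking 1.5 kcal/mol off the electronic barrier of each of these steps gave the one in free energy to within 1.4 kcal/mol in at least four cases in five: the margin to keep. 54.0 kcal/mol less 1.5 kcal/mol leaves 52.5 kcal/mol; computed: 50.8 kcal/mol; the gap, 1.7 kcal/mol, lies outside the margin.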